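Start with what is drawn on and next to the reacting atoms in this step: `F[C:6][F:1].COC(=O)C[C:5]#[C:2]c1ccccc1>>COC(=O)C[C:5]1=[C:2](c2ccccc2)[C@:6]1(F)[F:1]`. As drawn, from left to right, this step is an addition of a singlet carbene to an alkyne (a cyclopropene forms).

Take the left side first. What sits on C6? Two fluorine atoms and nothing else: one carries the label F1, the other carries none, and these two bonds are all that C6 has in difluorocarbene, `F[C]F`. Now the partner, `COC(=O)C[C:5]#[C:2]c1ccccc1`. Its reacting atoms are C5 and C2, the two ends of a carbon-carbon triple bond. What hangs on them? C2 carries a phenyl ring directly. C5 carries a methylene group, and that group leads on to a methyl ester, so the ester group stands one carbon away from C5 and is bonded to neither alkyne carbon. Neither alkyne carbon bears a hydrogen.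

What do you find on the right side? One molecule, `COC(=O)C[C:5]1=[C:2](c2ccccc2)[C:6]1(F)[F:1]`, the methyl ester of a cyclopropene. The two molecules of the left side have become one, and it holds a three-membered ring. Which bonds are new? Two: C6-C5 and C6-C2, both from the carbene carbon to an alkyne carbon. Which bonds are gone? As drawn, none breaks. C5-C2, drawn triple on the left, is drawn double on the right. C6 now has four single bonds, two to fluorine and two to ring carbons.

Electronic energies in the gas phase are used throughout; only the level of the energy changes: the geometries are those of B3LYP-D3(BJ)/def2-SVP; reaction energies are differences between the separate, relaxed molecules of the two sides. This step's reaction energy reads -56.0 kcal/mol at M06-2X/def2-TZVP and -53.4 kcal/mol at ωB97M-V/def2-TZVP; that is a shift of +2.6 kcal/mol. Among the 239 steps counted for this class, the median shift is +2.7 kcal/mol, with eight of ten between +1.9 kcal/mol and +3.4 kcal/mol; among those counted, this step lies inside that span. As to a further step of the class, the class's rule gives its reaction energy at ωB97M-V/def2-TZVP as the one at M06-2X/def2-TZVP plus 2.7 kcal/mol, give or take 0.8 kcal/mol, that span's farthest reach from its median; what the margin covers is the shift's spread among the counted steps, not the error of either level. Worked on this step, -56.0 kcal/mol plus 2.7 kcal/mol makes -53.3 kcal/mol, where ωB97M-V/def2-TZVP gives -53.4 kcal/mol, 0.1 kcal/mol away, inside the margin.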